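In `C[N+:8](=[CH2:9])[CH2-:2]` the nitrogen N8 carries one methyl group and a formal plus charge, and its two neighbours are plain methylene ends: C9 is double-bonded to N8, while C2 is single-bonded to N8 and carries the formal minus charge. The molecule is neutral overall, and each carbon end bears two hydrogens and nothing else. The partner, `COCC[C:6]#[CH:1]`, is a small ether with a triple bond at the end of its chain. C1, at the tip of that triple bond, carries one hydrogen. C6, the inner carbon of the triple bond, carries a two-carbon chain that ends in a methoxy group, with the ether oxygen two carbons away from C6. The two molecules join end to end: C9-C1 forms on one side and C2-C6 forms on the other, in the same step. C9-N8 drops to a single bond, and the triple bond C1-C6 drops to a double bond. The product `COCC[C:6]1=[CH:1][CH2:9][N:8](C)[CH2:2]1` holds a new five-membered ring of N8, C9, C1, C6 and C2, in which N8 is a neutral amine nitrogen and C1 and C6 are the double-bonded pair.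

39 reactions that we have computed ourselves make up a card (a summary in numbers, counted over reactions of one class) of this reaction's class: each is, as drawn, a 1,3-dipolar cycloaddition of an azomethine ylide to an alkyne; all of them pair an azomethine ylide with a terminal alkyne; the card takes, of each reaction, the path that bonds the substituted carbon of the alkyne to an unsubstituted carbon end of the dipole; they have 7 to 11 non-hydrogen atoms in all. At ωB97M-V/def2-TZVP//B3LYP-D3(BJ)/def2-SVP in the gas phase, all energies are electronic; a barrier counts from the separated molecules. The card's barriers: median -0.1 kcal/mol; eight in ten from -2.4 kcal/mol to 1.9 kcal/mol; a minus sign means a saddle point that lies below the separated molecules. With each member left out in turn, the median of the others misses its barrier by 1.7 kcal/mol on the mean and comes within two kcal/mol for 69% of them. The other members' median gives this reaction -0.2 kcal/mol. The calculation on this reaction itself puts the barrier at 0.4 kcal/mol. That lies inside the span of the card's middle eight tenths. The estimate stands 0.6 kcal/mol too low, which is smaller than the 1.7 kcal/mol that the card errs by on the mean. For the two forming bonds the card keeps two counts: one of the shorter and one of the longer in each reaction; at the saddle point, the shorter forming bond (C2-C6 here): between 2.39 Å and 2.53 Å in eight of ten of the card's reactions, 2.51 Å by the card's estimate, 2.52 Å in the calculation; the longer forming bond (C9-C1 here): between 2.51 Å and 2.66 Å in eight of ten of the card's reactions, 2.55 Å by the card's estimate, 2.54 Å in the calculation.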